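Here is the step, and you begin with the groups on and next to its reacting atoms: `COC(=O)[C@@H]1C[C@@H:2]2[C:3](C(=O)OC)=[CH:9][C@H:7]1[C:1](=O)[O:6]2>>COC(=O)[C@@H]1C[CH:2]=[C:3](C(=O)OC)[CH:9]=[CH:7]1.O=[C:1]=[O:6]`. The step drawn here, read from left to right, is a retro-Diels-Alder loss of carbon dioxide from the bicyclic adduct of a 2-pyrone and an alkene.

What sits at C3? An ester group, and C3 is joined by a double bond to C9, which carries one hydrogen. Now look at C2 and C7, the two bridgeheads of the bicycle. C2 carries one hydrogen, O6, C3 and a ring methylene group. C7 carries one hydrogen, C1, C9 and a ring carbon that bears the second ester group, and that ring carbon is bonded to the methylene group. And C1? It is a lactone carbonyl carbon, with a doubly bonded oxygen of its own, and it is singly bonded to O6 and C7. You can count three bridges of two atoms each between C2 and C7: C3 with C9, C1 with O6, and the methylene group with the ester-bearing carbon.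

Which bonds change? C7-C1 breaks and C2-O6 breaks, which releases C1 and O6 as carbon dioxide, `O=[C:1]=[O:6]`, where O6-C1 rises to a double bond. In the ring, C3-C2 rises to a double bond, C7-C9 rises to a double bond, and C9-C3 drops to a single bond. What is new in `COC(=O)[C:3]1=[CH:2]C[C@@H](C(=O)OC)[CH:7]=[CH:9]1`? The six-membered carbon ring is now a diene, and C2 and C7 have each lost their bridge atom and bear one hydrogen.

Barriers from the reactant at its lowest located minimum, in electronic energy, in the gas phase, on geometries optimised at B3LYP-D3(BJ)/def2-SVP. At M06-2X/def2-TZVP this step's barrier is 38.4 kcal/mol, at ωB97M-V/def2-TZVP 37.9 kcal/mol: a move by -0.5 kcal/mol. The 244 steps of its class computed alike show -0.5 kcal/mol in the median for that change, eight of ten between -0.7 kcal/mol and -0.2 kcal/mol: this step lies inside that span. The barrier at ωB97M-V/def2-TZVP of a next step computed alike is estimated by its barrier at M06-2X/def2-TZVP with the class's median added, give or take 0.3 kcal/mol: the sum lay that near in eight of ten or more of the steps counted. If nothing is added, this step's barrier at M06-2X/def2-TZVP is 0.5 kcal/mol off the one at ωB97M-V/def2-TZVP; adding the median gives 37.9 kcal/mol and leaves 0.0 kcal/mol: within the allowance. This step is itself among the 244 steps counted.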